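In the reaction `C=N[CH-:7][NH+:6]=[CH2:8].C[CH3:1]>>C=N[CH2:7][NH:6][CH2:8][CH2:1]C`, the carbon C7 carries a formal negative charge and one hydrogen, and it stands between the nitrogen N6 and a second nitrogen that is double-bonded to a methylene end. In this step a carbon-carbon bond forms, a carbon-hydrogen bond forms, a carbon-hydrogen bond breaks and a carbon-nitrogen double bond becomes a single bond; the steps of its class, steps that start from two molecules, taken from a public data set and computed anew, all share this pattern of bonds between the same elements. The sorting looks at the changing bonds and at which of them share an atom, at nothing beyond in the molecules; the members hold up to 9 non-hydrogen atoms. One partner, `C=N[CH-:7][NH+:6]=[CH2:8]`, is an open chain of five non-hydrogen atoms: a methylene carbon, a nitrogen, C7, N6 and C8. N6 bears one hydrogen and a formal positive charge, and its double bond joins it to C8, a methylene carbon with two hydrogens. The other partner, `C[CH3:1]`, is ethane: C1 is a methyl carbon, bonded to a second methyl group and to three hydrogens, one of which is H1. Two new bonds form, C7-H1 and C8-C1, and C1-H1 breaks. H1 and C1 thus end on two different carbons of the chain, with N6 between them. C8-N6 drops to a single bond. The product `C=N[CH2:7][NH:6][CH2:8][CH2:1]C` carries no formal charge: C7 is now a methylene carbon holding the former H1, N6 has single bonds to C7 and C8, and C8 links N6 to C1, which completes a propyl group on N6. Gas phase, electronic energies, barriers from the separated molecules; the geometries come from B3LYP-D3(BJ)/def2-SVP. From B3LYP-D3(BJ)/def2-SVP to ωB97M-V/def2-TZVP this step's barrier goes from 46.4 kcal/mol to 45.6 kcal/mol: by -0.8 kcal/mol. Eight of ten of the 54 steps of its class computed alike show a move between +0.2 kcal/mol and +5.4 kcal/mol, with a median of +3.3 kcal/mol: this step lies under the lower end of that span. For a next step computed alike expect the barrier at ωB97M-V/def2-TZVP within 3.1 kcal/mol of its barrier at B3LYP-D3(BJ)/def2-SVP plus the class's median: eight of ten or more of the counted steps lay inside. Two distances for this step: 0.8 kcal/mol between its barriers at B3LYP-D3(BJ)/def2-SVP and at ωB97M-V/def2-TZVP as they stand, 4.1 kcal/mol once the median is added (49.7 kcal/mol): the latter is outside the allowance; for this one step adding the median widens the miss. This step is itself among the 54 steps counted.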